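We start at the reactant end of the path, with the reaction as drawn: `C[O:2][CH2:6][CH:7]=[N+:8]=[N-:4]>>C[O:2]/[N:4]=[N:8]\[CH:7]=[CH2:6]`. What do you see on the left? A chain: a methyl group on O2, O2 on C6, C6 on C7, and on C7 the two nitrogens, with N8 carrying the positive formal charge and N4, at the end of the chain, the negative one. And on the right? O2 now sits on N4, N4 is joined to N8 by a double bond, N8 is joined to C7 by a single bond, and C7 and C6 share a double bond. So O2 and its methyl group end up on N4 and no longer on C6.

Count the changes with me. How many bonds form? One, O2-N4. How many break? One, C6-O2. Two more change in the drawing: C7-N8 drops to a single bond, and C7-C6 rises to a double bond. N4-N8 is drawn double on both sides. O2, C6, C7, N8 and N4 are the reacting atoms, and at the transition state they form a ring of five atoms.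

What stays open? How high the path goes, where on it the transition state lies, and how the bonds change along it. We take these as we walk from the reactant end onward.

You need the conventions for the numbers now. Barriers are counted from the minimum at the reactant end of the path; unless something else is named they are given in electronic energy, in the gas phase, at B3LYP-D3(BJ)/def2-SVP. Throughout, the bond orders are of Wiberg's kind, in the IAO basis.

Keep your eye on O2 and its two partners, N4 and C6. 4% into the stretch of the path in which the bonds change, the electronic energy at B3LYP-D3(BJ)/def2-SVP in the gas phase stands at 29.2 kcal/mol above the minimum at the reactant end of the path; O2-N4 is 2.25 Å long (bond order 0.12), C6-O2 is 1.55 Å long (0.91).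

Where does the transition state lie? The transition state comes at 45% of the stretch of the path in which the bonds change, and judged by how far the bond changes have come, the transition state is central.

How high is that saddle point? The calculation gives a barrier of 58.6 kcal/mol in electronic energy above the minimum at the reactant end of the path at B3LYP-D3(BJ)/def2-SVP in the gas phase. Beside it stands a barrier of 63.6 kcal/mol in electronic energy above the minimum at the reactant end of the path at ωB97M-V/def2-TZVP//B3LYP-D3(BJ)/def2-SVP in the gas phase.

How do the bonds change along the path? Along the path the bonds change in one stage.

And where do the two bonds on O2 reach their midway mark? C6-O2 is half changed at 36% of the stretch of the path in which the bonds change, and O2-N4 is half changed at 49% of that stretch.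

Now return to O2, N4 and C6. 49% into the stretch of the path in which the bonds change, the electronic energy at B3LYP-D3(BJ)/def2-SVP in the gas phase stands at 58.3 kcal/mol above the minimum at the reactant end of the path; O2-N4 is 1.98 Å long (bond order 0.51), C6-O2 is 2.12 Å long (0.26).

The point at 49% of that stretch is not the path's end: its energy stands 35.0 kcal/mol above the minimum at the product end of the path. The whole step comes out with a reaction energy of 23.3 kcal/mol in electronic energy between the minima at the two ends of the path at B3LYP-D3(BJ)/def2-SVP in the gas phase.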